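Let us begin at the board. The forecaster could see the structures, the bonds that change, the level and the medium, and could see no number of the calculation. We write the reaction out as drawn: `O=c1o[cH:2][cH:1][cH:4][cH:7]1.C[C:9](Cl)=[CH2:8]>>C[C@:9]1(Cl)[C@@H:7]2C(=O)O[C@@H:2]([CH:1]=[CH:4]2)[CH2:8]1`. The step drawn here, read from left to right, is a Diels-Alder reaction of a 2-pyrone with an alkene. Partner A is `O=c1[cH:7][cH:4][cH:1][cH:2]o1`, which bears C1, C2, C4 and C7, and partner B is `[CH2:8]=[C:9](C)Cl`, which bears C8 and C9.

What can anyone read off the drawing? Partner A is a six-membered ring of five carbons and one oxygen. C2 sits on the ring oxygen, and C7 sits next to the carbonyl carbon. In partner B, C8 is a methylene end, and C9 carries a chlorine and a methyl group. Two bonds form, C7-C9 and C2-C8. In the drawn product C4-C1 rises to a double bond, and C1-C2, C7-C4 and C9-C8 each drop to a single bond.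

Now the forecaster's line of thought. The forecaster reasoned that the ring oxygen would push density onto C2 and that the carbonyl beside C7 would pull density away, but this polarity is probably mistaken: the ring oxygen donates to C1 and C7, and C2 is the electron-poor end of the diene. It reasoned that the open methylene end C8 would pair naturally with C2. The C2-C8 contact should therefore be the shorter one at the saddle point, and the C7-C9 contact should stay stretched. The forecaster thought the ring would be a reluctant partner, since reaction would spend its delocalization. It reasoned that partner B would bring no strong activating group. It concluded that the orbital match would be poor and that the barrier from the complex would suffer for it. The forecaster reasoned that one bond fairly developed and the other just starting would average to a central position along the path.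

Now we open the calculation and go to the saddle point, starting at the oxygen end of the ring. The optimised structure has C2-C8 measuring 2.04 Å at the transition state. The forecast of 2.15 Å for C2-C8 was 0.11 Å too long, which counts as a hit. At the carbonyl end, the computed saddle point shows C7-C9 measuring 2.42 Å, and the forecast of 2.55 Å for C7-C9 was 0.13 Å too long, which counts as a hit. For scale we set beside them C2-C8 measuring 1.54 Å at the product end of the path and C7-C9 measuring 1.56 Å.

How far have these bonds come? We need a scale for that: by bond order is meant the Wiberg bond order in the IAO basis, by charge the IAO charge, at B3LYP-D3(BJ)/def2-SVP. The saddle point carries a C2-C8 bond order of 0.48 at the transition state and a C7-C9 bond order of 0.29. C2-C8 has covered 49% of the way to its product bond order, and C7-C9 has covered 31% of the way to its product bond order. On average the two forming bonds stand at 40% of their change in bond order. On the position of this saddle point along the path, the blind forecast that the transition state would be central does not hold: this is an early transition state. As for its shape, the path runs in one stage.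

The ring bonds belong on the board as well, and here we write a C4-C1 bond order of 1.49 at the transition state, a C1-C2 bond order of 1.30 and a C7-C4 bond order of 1.38. Partner B contributes a C9-C8 bond order of 1.43.

Which way does charge run between the two molecules? Partner B has given up 0.05 e of charge at the transition state, and partner A has taken up 0.05 e of charge at the transition state. Beside that we put the frontier orbitals: the gap from the HOMO of partner B to the LUMO of partner A at B3LYP-D3(BJ)/def2-SVP, 5.0 eV, is smaller than the gap from the HOMO of partner A to the LUMO of partner B at B3LYP-D3(BJ)/def2-SVP, 6.7 eV.

Energies come next, and we fix the convention: the level is ωB97X-D/def2-TZVP//B3LYP-D3(BJ)/def2-SVP in the gas phase, the energies are given in electronic energy and a barrier is counted from the complex of the two partners, unless something else is named. Across the whole step we write a -20.6 kcal/mol reaction energy at ωB97X-D/def2-TZVP//B3LYP-D3(BJ)/def2-SVP in the gas phase, in electronic energy, between the minima at the two ends of the path. What does it cost to bend the two molecules into shape? In the calculation, the electronic distortion energy of partner B at B3LYP-D3(BJ)/def2-SVP in the gas phase, 15.2 kcal/mol, is smaller than that of partner A, 23.1 kcal/mol. Then the balance: the 23.1 kcal/mol of electronic energy to distort partner A, the 15.2 kcal/mol of electronic energy to distort partner B and the electronic interaction energy of -20.0 kcal/mol between them add up to the barrier of 18.3 kcal/mol in electronic energy above the separated molecules at B3LYP-D3(BJ)/def2-SVP in the gas phase. A second functional on the same board gives a barrier of 28.6 kcal/mol at ωB97M-V/def2-TZVP//B3LYP-D3(BJ)/def2-SVP in the gas phase, in electronic energy, above the complex of the two partners. At the end of the board stands a barrier of 31.0 kcal/mol at ωB97X-D/def2-TZVP//B3LYP-D3(BJ)/def2-SVP in the gas phase, in electronic energy, above the complex of the two partners, and the blind forecast of 27.5 kcal/mol for the barrier in electronic energy above the complex of the two partners at ωB97X-D/def2-TZVP//B3LYP-D3(BJ)/def2-SVP in the gas phase was 3.5 kcal/mol too low.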